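`CC(=O)[CH:5]=[N+:2]=[N-:1].C1COC([C:6]#[N:3])O1>>CC(=O)[C@H:5]1[N:2]=[N:1][N:3]=[C:6]1C1OCCO1`

`CC(=O)[CH:5]=[N+:2]=[N-:1].c1coc([C:6]#[N:3])n1>>CC(=O)[C@@H:5]1[N:2]=[N:1][N:3]=[C:6]1c1ncco1`

The pair shown is made of two reactions of a single class: each time, from left to right as drawn, a 1,3-dipolar cycloaddition of a diazo compound to a cyano group.

The one change between the structures is the group on C6: a 1,3-dioxolan-2-yl group in the 1,3-dioxolan-2-yl member, an oxazol-2-yl group in the oxazol-2-yl member. The rest of these notes covers both members. Left-hand side: two separate molecules, the diazo compound and the cyano compound. In the diazo compound, C5 carries a hydrogen and an acetyl group and is double-bonded to N2, and N2 is double-bonded to the terminal N1, with a formal plus on N2 and a formal minus on N1. In the partner, C6 is triple-bonded to N3. Right-hand side: one molecule, with a five-membered ring running C5, N2, N1, N3, C6 and back to C5. Two bonds form, C5-C6 and N1-N3. C5-N2 drops to a single bond, and C6-N3, triple on the left, is double on the right. No link between two atoms is lost outright; the formal charges on N2 and N1 are gone. The changed group sits directly on C6, an atom whose bonds change, on both sides: on the cyano carbon at the left, on a carbon of the new ring at the right. The 1,3-dioxolan-2-yl group is bound through the ring carbon between its two oxygens, the oxazol-2-yl group through the ring carbon between its oxygen and its nitrogen.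

A reaction energy is, for both members, the difference between the separate, relaxed molecules of the two sides, left-hand side subtracted from right-hand side; reaction energies are ranked with their signs, the more negative being the lower, and not ranked at 1.0 kcal/mol or less apart; what is compared throughout is the electronic reaction energy in the gas phase; the structures of reactants and products were optimised once, at B3LYP-D3(BJ)/def2-SVP, and both levels use them.

At B3LYP-D3(BJ)/def2-SVP the 1,3-dioxolan-2-yl member shows a reaction energy of -10.7 kcal/mol, the oxazol-2-yl member one of -8.9 kcal/mol; the two differ by 1.8 kcal/mol, with the 1,3-dioxolan-2-yl member the lower.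

The 1,3-dioxolan-2-yl member's reaction energy at B3LYP-D3(BJ)/def2-TZVP amounts to -4.3 kcal/mol, the oxazol-2-yl member's to -4.4 kcal/mol; neither is named as the lower, since 0.1 kcal/mol is too close to call.

Run the oxazol-2-yl member's reaction forwards and the 1,3-dioxolan-2-yl member's backwards, on paper: the energy of that exchange is the oxazol-2-yl member's reaction energy less the 1,3-dioxolan-2-yl member's.

Between B3LYP-D3(BJ)/def2-SVP and B3LYP-D3(BJ)/def2-TZVP the shifts in reaction energy are +6.4 kcal/mol for the 1,3-dioxolan-2-yl member, +4.5 kcal/mol for the oxazol-2-yl member; that takes the difference from +1.8 kcal/mol to -0.1 kcal/mol: a change of 1.9 kcal/mol.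

The count for this class covers 50 pairs built from 40 reactions: a pair's difference changes by a median of 0.5 kcal/mol, against 4.5 kcal/mol for a reaction energy alone, both as sizes; in eight pairs out of ten the change is 1.8 kcal/mol or less; of 41 pairs with a lower member at B3LYP-D3(BJ)/def2-SVP, that member is still the lower at B3LYP-D3(BJ)/def2-TZVP in 38, the other one in none, and the call is too close in 3; this pair was itself counted for the class.

In the case of one more pair from this class, take the difference as it stands at B3LYP-D3(BJ)/def2-SVP and use that value at B3LYP-D3(BJ)/def2-TZVP: eight pairs out of ten stay within 1.8 kcal/mol; the ranking is kept in 38 of 41 ranked pairs; a difference changes by 0.5 kcal/mol in the median, a reaction energy on its own shifts by 4.5 kcal/mol: at least twice as much; agreement between the two settings is counted; the accuracy of either level is a separate matter.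

This pair's own difference changes by 1.9 kcal/mol between the two settings, outside the rule's 1.8 kcal/mol; the 1,3-dioxolan-2-yl member lies lower at B3LYP-D3(BJ)/def2-SVP, while at B3LYP-D3(BJ)/def2-TZVP no lower member can be named.

How often such an estimate holds was counted on some computed cases of the class; for further cases it may hold less often.

B3LYP-D3(BJ)/def2-TZVP puts the reaction energies too high: on the same geometries ωB97M-V/def2-TZVP gives -12.8 kcal/mol for the 1,3-dioxolan-2-yl member and -12.5 kcal/mol for the oxazol-2-yl member.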